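Which groups sit on or next to the reacting atoms in `CC[N:1]=[C:2]=NC.[O:7]=[CH:3][OH:9]>>CC[NH:1]/[C:2](=N/C)[O:7][CH:3]=[O:9]`?

As drawn, from left to right, this step is an addition of a carboxylic acid to a carbodiimide over a ring of six, giving the O-acylisourea.

The carbodiimide carries an ethyl group on N1. N1 is double-bonded to C2, the central carbon, whose other double bond runs to a second nitrogen bearing a methyl group. The acid is formic acid: C3 carries one hydrogen, a double bond to O7 and a single bond to O9, and O9 holds H9.

Which bonds change, and between which atoms? H9 passes from O9 to N1: O9-H9 breaks and N1-H9 forms. C2-O7 forms, joining the carbonyl oxygen of the acid to the central carbon. N1-C2 drops to a single bond, O7-C3 drops to a single bond, and C3-O9 rises to a double bond.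

Every barrier here is an electronic energy at B3LYP-D3(BJ)/def2-SVP; the structures are the gas-phase ones throughout, and a solvent model is laid on them in single-point calculations; the zero of every barrier is the separated molecules.

For this step a barrier of 2.1 kcal/mol in a conductor-like polarizable continuum model of acetonitrile stands beside one of 3.4 kcal/mol in the SMD (solvation model based on density) continuum model of acetonitrile; that makes a shift of +1.3 kcal/mol.

Across the 69 steps counted in this class, a median shift of +0.8 kcal/mol is found, and a span of +0.5 kcal/mol to +1.2 kcal/mol for eight of ten; this step is not one of the counted; it lies above that span.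

Should a further step of the class come up, to get the barrier in the SMD model of acetonitrile, add 0.8 kcal/mol to the one in the conductor-like model of acetonitrile, the margin being 0.4 kcal/mol, the farthest that the span runs from its median; the margin tells how well the one model's barrier can stand in for the other's, nothing on either model's accuracy.

With this step's own numbers the rule reads 2.1 kcal/mol plus 0.8 kcal/mol, or 2.9 kcal/mol; computed in the SMD model of acetonitrile, the barrier is 3.4 kcal/mol, and that leaves 0.5 kcal/mol, outside the margin; with nothing added the gap would be 1.3 kcal/mol. For steps of this kind the more reliable ωB97M-V/def2-TZVP puts the gas-phase barrier about 6 kcal/mol higher than B3LYP-D3(BJ)/def2-SVP does.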